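The bonds to make and break can be read straight off the atom labels of `CO/[CH:6]=[CH:7]/C.C[C:10](=[O:2])[O:8][OH:4]>>CO[C@H:6]1[C@H:7](C)[O:4]1.C[C:10]([OH:2])=[O:8]`. As drawn, from left to right, this step is an epoxidation of an alkene by a peracid (the Prilezhaev reaction). C7-O4, C6-O4 and H4-O2 have to form; O4-H4 and O4-O8 have to break. All five of these bonds touch O4 or H4.

The alkene, `C/[CH:7]=[CH:6]/OC`, has its double bond between C6 and C7. C6 bears a methoxy group and one hydrogen, C7 bears a methyl group and one hydrogen, and as drawn the two groups stand trans across the double bond. The two alkene carbons therefore differ: one carries an oxygen substituent, the other a carbon substituent.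

The oxidant, `C[C:10](=[O:2])[O:8][OH:4]`, is peracetic acid. Its methyl group sits on C10, which holds O2 as a carbonyl oxygen and O8 by a single bond. O8 is bonded to O4 through the peroxide link, and O4 bears H4. So O4 is the oxygen that goes to the alkene, and H4 is the hydrogen that changes oxygens.

On the acid side, C10 keeps its methyl group, O8-C10 rises to a double bond and C10-O2 drops to a single bond, with the former H4 now on O2. The old carbonyl oxygen and the old peroxide oxygen have traded roles, and the product is acetic acid, `CC(=O)O`.

On the alkene side, C7-C6 drops to a single bond. The other product, `CO[C@@H:6]1[O:4][C@H:7]1C`, has a new three-membered ring of C6, C7 and O4, and each ring carbon now bears O4 beside its hydrogen and its group.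

Electronic energies in the gas phase, barriers from the separated molecules; both levels on geometries from B3LYP-D3(BJ)/def2-SVP. This step's barrier is 6.9 kcal/mol at B3LYP-D3(BJ)/def2-SVP and 8.6 kcal/mol at B3LYP-D3(BJ)/def2-TZVP: it moves by +1.7 kcal/mol. Over 149 steps of the class, computed alike, that change has a median of +1.9 kcal/mol; its middle eight tenths run from +0.8 kcal/mol to +3.1 kcal/mol: this step lies inside that span. In eight of ten or more of these steps the class's median, added to the barrier at B3LYP-D3(BJ)/def2-SVP, gave the barrier at B3LYP-D3(BJ)/def2-TZVP to within 1.2 kcal/mol: on a next step of the class computed alike allow for that much. Tried on this step: 8.8 kcal/mol expected, 8.6 kcal/mol found at B3LYP-D3(BJ)/def2-TZVP: off by 0.2 kcal/mol, inside the allowance.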